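In `COc1cccc([C:8](=O)[O:1]/[C:3](C)=[N:5]/C)c1>>COc1cccc([C:8](=O)[N:5](C)[C:3](C)=[O:1])c1`, N5-C8 forms. O1-C8 breaks. As drawn, from left to right, this step is a Mumm rearrangement.

Let us go through what you have in front of you. What is the reactant? Start at the benzene ring: it carries a methoxy group and, meta to that group, the carbonyl carbon C8. C8 has three neighbours: the ring, its own carbonyl oxygen, and O1. O1 is the single-bonded link from C8 to C3. And what sits on C3? A methyl group, O1, and a double bond to N5. N5 bears one methyl group of its own. You can trace the reacting chain along the drawing: C8, O1, C3, N5.

Which atom does C8 have to reach? N5, at the other end of that chain. The acyl group, which is C8 with its carbonyl oxygen and the ring, passes from oxygen to nitrogen. Two further bonds change their order. C3-O1, a single bond in the reactant, rises to a double bond. C3-N5, a double bond in the reactant, drops to a single bond.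

What is new in the product? N5 now bears its methyl group, C8 and C3, and each of those two carbons carries a carbonyl oxygen, with O1 on C3. What stays as it was? The ring, the methoxy group, the methyl groups on C3 and N5, and the carbonyl oxygen on C8 have no bond that changes. One molecule goes in and one comes out, with no atom gained or lost, and neither side carries a formal charge.

Gas phase, electronic energies, barriers from the reactant at its lowest located minimum; the geometries come from B3LYP-D3(BJ)/def2-SVP. The barrier of this step: 21.4 kcal/mol at B3LYP-D3(BJ)/def2-SVP; 22.9 kcal/mol at ωB97M-V/def2-TZVP; the move, +1.5 kcal/mol. Its class, 39 steps computed alike, has a median of +1.9 kcal/mol for that change, with eight of ten from +0.8 kcal/mol to +2.7 kcal/mol: this step lies inside that span. Add the class's median to a barrier at B3LYP-D3(BJ)/def2-SVP: in eight of ten or more of these steps the sum lay within 1.1 kcal/mol of the barrier at ωB97M-V/def2-TZVP; on a next step of the class allow for as much. Tried on this step: 23.3 kcal/mol expected, 22.9 kcal/mol found at ωB97M-V/def2-TZVP: off by 0.4 kcal/mol, inside the allowance.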